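How high is the barrier when this copper hydride hands its hydrogen to the alkene? Let us turn to the drawing, which gives the whole step: `[CuH:4]<-1<-2(<-[CH2:2]=[CH:3]1[C@](C)(CCC=C(C)C)/C=C/c1cc3c(oc(=O)[nH]3)cc1)<-[P](C)(C)CCC[P]2(C)C>>[Cu:4]<-1([CH2:2][CH2:3][C@@](C)(/C=C/c2ccc3oc(=O)[nH]c3c2)CCC=C(C)C)<-[P](C)(C)CCC[P]1(C)C`

What happens here is the shift of a hydride from copper to the inner carbon of a bound alkene. Cu4 carries H4 and grips the alkene side-on through C2 and C3, with C2 as the end carbon and C3 as the inner one. At the start Cu4 bears bis(dimethylphosphino)propane. C3 bears a quaternary carbon with a methyl group, a chain ending in a dimethyl alkene, and an alkenyl arm ending in a fused ring system, which carries a carbonyl between its oxygen and its nitrogen. That quaternary carbon keeps all its groups throughout. By the drawing, C3-H4 forms while Cu4-H4 and Cu4-C3 break. In the end structure, Cu4 sits on C2 and the former H4 sits on C3. The neural network potential OrbMol v2 gave geometries and energies; the potential was trained to reproduce ωB97M-V/def2-TZVPD, and a small network, taught at that level on copper hydride insertions that leave copper on the inner carbon and on like steps at other metals, but on none that leave copper on the end carbon, corrected both geometries and energies.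

The drawing leaves some questions open. Which way does the hydrogen add across the alkene? The direction of addition was set by the drawing and not chosen by the calculation, and the direction that puts Cu4 on C3 is not told here. Does the hydride go for another group first? Whether the hydride would take another group of the molecule first was not examined. Which spin state applies? The complex was taken as a singlet throughout.

Now to the shape, point by point. Cu4-H4 is 1.59 Å before the step and 1.61 Å in the transition state. Cu4-C3 is 2.18 Å before the step and 2.12 Å at the transition state. C3-C2 runs from 1.36 Å before the step to 1.42 Å at the saddle point. C3-H4 is 1.67 Å in the transition structure. Bond lengths at the end are not given, as too few were checked.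

Now to the energies. Gas-phase electronic energy is meant, counted from the first minimum. The step needs a climb of 10.8 kcal/mol to the saddle point. The barrier is that of a single initial conformer. The second minimum sits 13.2 kcal/mol below the first. That gives a return barrier of 24.0 kcal/mol. Electronic energies include no zero-point energy, and a hydrogen moves in this step. The earlier and later steps of the cycle were not calculated.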